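`CO[C:9]1=[CH:3][CH:7]=[CH:4][C@@H:6]1[SiH3:5]>>CO[C:9]1([SiH3:5])[CH:3]=[CH:7][CH:4]=[CH:6]1`

`F[C:9]1=[CH:3][CH:7]=[CH:4][C@H:6]1[SiH3:5]>>F[C:9]1([SiH3:5])[CH:3]=[CH:7][CH:4]=[CH:6]1`

Taken from left to right as drawn, the one reaction is a [1,5]-sigmatropic shift of a silyl group around a cyclopentadiene ring and so is the other.

The single change between the two structures is the group on C9: a methoxy group in the methoxy member, a fluoro group in the fluoro member. On the left-hand side of each reaction stands a cyclopentadiene whose silyl group is attached through Si5 to C6, a ring carbon that also carries a hydrogen; C9-C3 and C7-C4 are the ring double bonds. On the right-hand side stands the isomer with Si5 on C9, the ring neighbour of C6. In both members Si5-C9 forms and Si5-C6 breaks. C6-C4 and C3-C7 rise to double bonds, while C9-C3 and C7-C4 drop to single bonds. The changed group sits on C9 on both sides, an atom whose bonds change: on the left-hand side it stands next to C6, which bears the silyl group, and on the right-hand side on the carbon that holds Si5.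

Lower means further towards the negative; at 1.0 kcal/mol or less apart, two reaction energies are too close to call; both reaction energies are defined alike: the difference between the reactant and the product, each at its lowest located minimum, with the left-hand side subtracted; the reaction energies compared are electronic ones, from the single level B3LYP-D3(BJ)/def2-SVP; structures are not part of the comparison: reactants and products are the gas-phase ones in both media. For the reaction energy in the gas phase the calculation returns 14.8 kcal/mol for the methoxy member and 9.3 kcal/mol for the fluoro member; the fluoro member's reaction energy is the lower of the two, by 5.5 kcal/mol. Taken in a conductor-like polarizable continuum model of acetonitrile, the reaction energy is 14.8 kcal/mol in the methoxy member's case and 9.1 kcal/mol in the fluoro member's; the difference comes to 5.7 kcal/mol, and the lower value belongs to the fluoro member. Subtracting the methoxy member's reaction energy from the fluoro member's gives the energy of a formal exchange: the fluoro member's reaction forwards, the methoxy member's backwards. As the medium changes, the methoxy member's reaction energy shifts by 0.0 kcal/mol, the fluoro member's by -0.2 kcal/mol; that takes the difference from -5.5 kcal/mol to -5.7 kcal/mol: a change of 0.2 kcal/mol. The count for this class covers 127 pairs built from 106 reactions: signs aside, the median is 0.2 kcal/mol for a reaction energy's shift and 0.4 kcal/mol for a difference's change, and 0.6 kcal/mol bounds the change in eight pairs out of ten; ranking is possible in the gas phase for 108 pairs: in the conductor-like model of acetonitrile the ranking comes out the same in 104, opposite in none, too close to call in 4; this pair is part of that count. If a further pair from the class is to be judged, the difference in the conductor-like model of acetonitrile can be put equal to the one in the gas phase, a rule that is off by 0.6 kcal/mol or less eight times out of ten; the lower member stays the lower in 104 of 108 pairs that can be ranked; here the difference is no steadier than a single reaction energy, whose median shift is 0.2 kcal/mol against 0.4 kcal/mol; the accuracy of the continuum model is not what these counts test. In this pair the difference changes by 0.2 kcal/mol, within the rule's 0.6 kcal/mol; the fluoro member stays the lower member, in the gas phase and in the conductor-like model of acetonitrile.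

How often such an estimate holds was counted on some computed cases of the class; for further cases it may hold less often.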